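When a chlorinated diene meets an aromatic aldehyde, which end of the diene takes the aldehyde carbon, and through which shape of transition state?

The partners are the diene `Cl[C:8]([CH:7]=[CH2:6])=[CH2:2]`, with its chlorine on C8 and its two methylene ends at C2 and C6, and the aldehyde `N#Cc1cccc([CH:4]=[O:5])c1`, with the carbonyl atoms C4 and O5 on a benzene ring that also carries a cyano group. The cyano group and the chlorine keep their bonds throughout. The new ring has six atoms and holds O5.

The fork lies in how the two ends pair up. On the meta side, C2-C4 forms and C6-O5 forms, as in `Cl[C:8]([CH:7]=[CH2:6])=[CH2:2].N#Cc1cccc([CH:4]=[O:5])c1>>N#Cc1cccc([C@@H:4]2[CH2:2][C:8](Cl)=[CH:7][CH2:6][O:5]2)c1`. The ring then runs O5, C4, C2, C8, C7, C6, and the chlorine carbon C8 is bonded to C2, the neighbour of C4. On the para side, C6-C4 forms and C2-O5 forms, as in `Cl[C:8]([CH:7]=[CH2:6])=[CH2:2].N#Cc1cccc([CH:4]=[O:5])c1>>N#Cc1cccc([C@H:4]2[CH2:6][CH:7]=[C:8](Cl)[CH2:2][O:5]2)c1`. The ring then runs O5, C4, C6, C7, C8, C2, and C8 is bonded to C2, the neighbour of O5. On either side C7-C8 rises to a double bond, and C2-C8, C6-C7 and C4-O5 drop to single bonds. Each side goes by two names, exo and endo, for the shape of its transition state. Four paths stand open: exo meta, endo meta, exo para and endo para.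

How far have the new bonds come at each saddle point? Bond orders are Wiberg bond orders in the IAO basis, at B3LYP-D3(BJ)/def2-SVP. On the exo meta path, C2-C4 stands at 45% of its change in bond order at the transition state of the exo meta path, and C6-O5 stands at 40% of its change in bond order. On the endo meta path, C2-C4 stands at 46% of its change in bond order at the transition state of the endo meta path, and C6-O5 stands at 41% of its change in bond order. For the exo para path, on average the two forming bonds stand at 43% of their change in bond order at the transition state of the exo para path. For the endo para path, on average the two forming bonds stand at 43% of their change in bond order at the transition state of the endo para path.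

How high does each barrier stand? The setting, unless another is named: electronic energy, ωB97M-V/def2-TZVP//B3LYP-D3(BJ)/def2-SVP, the gas phase, with a barrier measured from the separated molecules. In rising order of the barrier in electronic energy above the separated molecules at ωB97M-V/def2-TZVP//B3LYP-D3(BJ)/def2-SVP in the gas phase: the endo meta path, 22.4 kcal/mol; the exo meta path, 25.2 kcal/mol, and the endo para path, 25.6 kcal/mol, about the same; the exo para path, 27.7 kcal/mol.

What of the two shapes on the meta side? Here the barrier in electronic energy above the separated molecules at ωB97M-V/def2-TZVP//B3LYP-D3(BJ)/def2-SVP in the gas phase of the endo meta path lies 2.8 kcal/mol below that of the exo meta path. In this pair, the endo meta path is favoured over the exo meta path, of the paths computed.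

And the choice of ends? Taking the two endo paths, the barrier in electronic energy above the separated molecules at ωB97M-V/def2-TZVP//B3LYP-D3(BJ)/def2-SVP in the gas phase of the endo para path lies 3.2 kcal/mol above that of the endo meta path. Across the pair that differs in both end and shape, the barrier in electronic energy above the separated molecules at ωB97M-V/def2-TZVP//B3LYP-D3(BJ)/def2-SVP in the gas phase of the exo para path lies 5.3 kcal/mol above that of the endo meta path. The whole series spans a range of 5.3 kcal/mol between the lowest and the highest value of the barrier in electronic energy above the separated molecules at ωB97M-V/def2-TZVP//B3LYP-D3(BJ)/def2-SVP in the gas phase in the series.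

Do the two new bonds keep pace on the para paths? In the calculation, at the transition state of the exo para path, C2-O5 and C6-C4 are about equally far along. Likewise, at the transition state of the endo para path, C6-C4 and C2-O5 are about equally far along.

How do the four saddle points compare on synchronicity? The exo meta path has a synchronicity of 0.94 at the transition state of the exo meta path, and the endo meta path has a synchronicity of 0.94 at the transition state of the endo meta path. The exo para path has a synchronicity of 1.00 at the transition state of the exo para path, and the endo para path has a synchronicity of 0.99 at the transition state of the endo para path.

Where along the path do these saddle points stand? Here the transition state is central in all four paths.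

Do the two ring products differ in energy? In rising order of the reaction energy in electronic energy between the separate, relaxed molecules of the two sides at ωB97M-V/def2-TZVP//B3LYP-D3(BJ)/def2-SVP in the gas phase: the endo meta path, -26.4 kcal/mol, and the exo meta path, -26.4 kcal/mol, and the endo para path, -26.1 kcal/mol, and the exo para path, -26.1 kcal/mol, about the same.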